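Two bonds have to break in `CC(=O)[C:6]1=[CH:4][C@H:9](c2ccccc2)[S:7](=O)(=O)[CH2:3]1>>CC(=O)[C:6](/[CH:4]=[CH:9]/c1ccccc1)=[CH2:3].O=[S:7]=O`: C9-S7 and C3-S7, the two bonds to the sulfur S7. No bond forms as drawn. C9-C4 rises to a double bond, C6-C3 rises to a double bond, and C4-C6 drops to a single bond.

As drawn, from left to right, this step is a cheletropic loss of sulfur dioxide from a 3-sulfolene to a diene.

Reading the left side: the five-membered ring runs C6, C4, C9, S7, C3, with the acetyl group on C6 and the phenyl group on C9. On the right, S7 leaves with its two oxygens as `O=S=O`, and the four ring carbons end up in the open chain of `C=C(/C=C/c1ccccc1)C(C)=O`.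

The saddle point and the minima on both sides were optimised at B3LYP-D3(BJ)/def2-SVP, and each other level below is a single point on those geometries. Open questions for these notes: how high is the barrier at the geometry's own level, what is the reaction energy there, and how far do both numbers differ from level to level?

For everything that comes next, unless something else is named, an energy here is an electronic energy at B3LYP-D3(BJ)/def2-SVP in the gas phase, and a barrier is counted from the reactant at its lowest located minimum.

Start at the geometry's own level. The calculation has a barrier in electronic energy above the reactant at its lowest located minimum at B3LYP-D3(BJ)/def2-SVP in the gas phase that comes to 14.1 kcal/mol. For the step as a whole, it has a reaction energy in electronic energy between the separate, relaxed molecules of the two sides at B3LYP-D3(BJ)/def2-SVP in the gas phase that comes to 6.7 kcal/mol.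

Now the single points, one functional after another, one basis set after another. The opening one stays with the same functional and changes the basis set. What does the barrier come to? The step now carries a barrier in electronic energy above the reactant at its lowest located minimum at B3LYP-D3(BJ)/6-31G(d)//B3LYP-D3(BJ)/def2-SVP in the gas phase that comes to 15.8 kcal/mol. And the reaction energy? Here the step has a reaction energy in electronic energy between the separate, relaxed molecules of the two sides at B3LYP-D3(BJ)/6-31G(d)//B3LYP-D3(BJ)/def2-SVP in the gas phase that comes to 9.9 kcal/mol. Against the geometry's own level, in electronic energy in the gas phase, the change from B3LYP-D3(BJ)/def2-SVP to B3LYP-D3(BJ)/6-31G(d)//B3LYP-D3(BJ)/def2-SVP raises the barrier, counted from the reactant at its lowest located minimum, by 1.7 kcal/mol.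

Next a second functional, taken with the basis set just used. How high is the barrier now? This single point has a barrier in electronic energy above the reactant at its lowest located minimum at M06-2X/6-31G(d)//B3LYP-D3(BJ)/def2-SVP in the gas phase that comes to 24.2 kcal/mol. Beside it stands a reaction energy in electronic energy between the separate, relaxed molecules of the two sides at M06-2X/6-31G(d)//B3LYP-D3(BJ)/def2-SVP in the gas phase that comes to 13.8 kcal/mol. As a shift, in electronic energy in the gas phase, the change from B3LYP-D3(BJ)/def2-SVP to M06-2X/6-31G(d)//B3LYP-D3(BJ)/def2-SVP raises the barrier, counted from the reactant at its lowest located minimum, by 10.1 kcal/mol.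

Still with that second functional, the basis set changes again. The step here carries a barrier in electronic energy above the reactant at its lowest located minimum at M06-2X/def2-TZVP//B3LYP-D3(BJ)/def2-SVP in the gas phase that comes to 25.2 kcal/mol. Its companion for the whole step is a reaction energy in electronic energy between the separate, relaxed molecules of the two sides at M06-2X/def2-TZVP//B3LYP-D3(BJ)/def2-SVP in the gas phase that comes to 14.4 kcal/mol. Written as a shift, in electronic energy in the gas phase, the change from B3LYP-D3(BJ)/def2-SVP to M06-2X/def2-TZVP//B3LYP-D3(BJ)/def2-SVP raises the barrier, counted from the reactant at its lowest located minimum, by 11.1 kcal/mol.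

A third functional closes the list, in two basis sets. What does the barrier come to with the one named first? The calculation assigns a barrier in electronic energy above the reactant at its lowest located minimum at ωB97X-D/def2-SVP//B3LYP-D3(BJ)/def2-SVP in the gas phase that comes to 23.4 kcal/mol. For the two sides there is a reaction energy in electronic energy between the separate, relaxed molecules of the two sides at ωB97X-D/def2-SVP//B3LYP-D3(BJ)/def2-SVP in the gas phase that comes to 11.5 kcal/mol. The shift: in electronic energy in the gas phase, the change from B3LYP-D3(BJ)/def2-SVP to ωB97X-D/def2-SVP//B3LYP-D3(BJ)/def2-SVP raises the barrier, counted from the reactant at its lowest located minimum, by 9.3 kcal/mol.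

And with the other basis set? The last single point has a barrier in electronic energy above the reactant at its lowest located minimum at ωB97X-D/def2-TZVP//B3LYP-D3(BJ)/def2-SVP in the gas phase that comes to 26.9 kcal/mol. The step as a whole carries a reaction energy in electronic energy between the separate, relaxed molecules of the two sides at ωB97X-D/def2-TZVP//B3LYP-D3(BJ)/def2-SVP in the gas phase that comes to 15.6 kcal/mol. Set against the geometry's own level, in electronic energy in the gas phase, the change from B3LYP-D3(BJ)/def2-SVP to ωB97X-D/def2-TZVP//B3LYP-D3(BJ)/def2-SVP raises the barrier, counted from the reactant at its lowest located minimum, by 12.8 kcal/mol.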